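Where along its path does the saddle point of the step `O=[C:6]=[CH:1]Cl.FC(F)(F)c1ccc([CH:8]=[O:5])cc1>>O=[C:6]1[C@H:1](Cl)[C@H:8](c2ccc(C(F)(F)F)cc2)[O:5]1` lie, how does that place go with the reaction energy, and does this step stand with the other steps of its class?

Two bonds have to be made: C1-C8 and C6-O5. Two further bonds stay in place and change their order: C1-C6 drops to a single bond, and C8-O5 drops to a single bond. No bond breaks as drawn.

As drawn, from left to right, this step is a [2+2] cycloaddition of a ketene with a carbonyl compound to a beta-lactone.

Of the four reacting atoms, C1 and C6 come from the ketene, and C8 and O5 come from the aldehyde. The ketene `O=[C:6]=[CH:1]Cl` is chloroketene. C6 is its carbon with two double bonds, one to the unlabelled oxygen and one to C1. C1 carries the chlorine atom and one hydrogen, and both stay on it through the step.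

The carbonyl compound `FC(F)(F)c1ccc([CH:8]=[O:5])cc1` is an aromatic aldehyde. C8 is the aldehyde carbon: it carries one hydrogen, the double bond to O5 and a benzene ring. On that benzene ring the trifluoromethyl group stands para to C8. O5 carries no other substituent.

The new bond C1-C8 joins the chlorine-bearing carbon of the ketene to the aldehyde carbon. The new bond C6-O5 joins the carbonyl carbon of the ketene to the aldehyde oxygen.

The product `O=[C:6]1[C@H:1](Cl)[C@H:8](c2ccc(C(F)(F)F)cc2)[O:5]1` is the beta-lactone. As drawn, it holds a four-membered ring of three carbons and one oxygen. Going round that ring, C6 is bonded to C1, C1 to C8, C8 to O5, and O5 to C6. C6 keeps its double bond to the unlabelled oxygen, which stands outside the ring. C1 lies next to this carbonyl carbon and still holds chlorine and hydrogen. C8 lies next to the ring oxygen O5 and still holds hydrogen and the aryl group with its trifluoromethyl substituent. C1 and C8 are neighbouring stereocentres in the product, and each is drawn with a defined configuration.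

At B3LYP-D3(BJ)/def2-SVP in the gas phase: electronic energies, counted from the complex of the two partners; a bond's progress is the share made of its change in Wiberg bond order between the path's two ends. 19.4 kcal/mol is the barrier, -26.5 kcal/mol the reaction energy. At the saddle point C1-C8 measures 2.48 Å (bond order 0.21) and C6-O5 measures 1.71 Å (bond order 0.49). At the saddle point the two forming bonds have come 34% of their way on the mean; its class, 342 steps computed alike, has a median of 34%, with eight of ten from 29% to 41%: this step lies inside that span. Of these steps the half with a reaction energy of -30.7 kcal/mol or under has its saddle points at a median of 32%, the other half at 36%: 4 points apart, the more downhill half the less far along, but step by step the tie is weak (a correlation of +0.33 between reaction energy and progress; under +0.50): in this class the two halves do not part clearly; this step is of the less downhill half. Its class beside two others computed alike, in the order of their median reaction energies; each gives that median and the median of how far the bonds have come at the saddle points: a retro-Diels-Alder loss of dinitrogen from the bicyclic adduct of an azine and an alkene, 196 steps: -35.2 kcal/mol, 39%; this step's class, 342 steps: -30.7 kcal/mol, 34%; an ester pyrolysis (syn elimination of an acid from a carboxylic or carbonic ester), 54 steps: +9.6 kcal/mol, 53%. Eight of ten or more of the steps of this step's class keep within 7 points of its median; allow for as much on a next step of the class.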